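Let me start with what the forecaster could see. It had the structures, the bonds that change, the level and the medium. It had none of the computed numbers. I begin where it began, with the drawing: `O=C[C:1]#[N+:2][S-:4].C[C:8]1=[CH:3]CCCC1=O>>C[C@@:8]12C(=O)CCC[C@@H:3]1[C:1](C=O)=[N:2][S:4]2`.

As drawn, from left to right, this step is a 1,3-dipolar cycloaddition of a nitrile sulfide to an alkene.

Partner A is `O=C[C:1]#[N+:2][S-:4]`, which bears C1, N2 and S4, and partner B is `C[C:8]1=[CH:3]CCCC1=O`, which bears C3 and C8.

I read the structures first. In partner A the formyl group stands on C1, and C1 is triple-bonded to N2. N2 carries a formal positive charge, S4 a formal negative one. Partner B is a six-membered ring. C8 bears the methyl group and is double-bonded to C3, and C3 bears one hydrogen. The ketone carbonyl stands on the ring carbon next to C8.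

Now the bonds. C1-C3 forms. S4-C8 forms. C3-C8 drops to a single bond, and C1-N2 drops to a double bond. The product is drawn with a new five-membered ring fused to the six-membered ring, and that ring holds the sulfur and the nitrogen.

Now the forecast. The forecaster reasoned that partner A would be electron-poor, with the formyl group draining it. It reasoned that partner B would be electron-poor too, with the ketone draining the alkene. It thought that such a match would weaken the main orbital interaction. The forecaster argued that the sulfur end would have to attack C8, with its methyl group and ring carbonyl, and that this would raise the cost further. From these costs the forecaster inferred a figure for the barrier.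

The lengths came next. The forecaster reasoned that the largest lobe of the alkene's occupied orbital would sit on C3, and it expected that lobe to draw C1 in. It expected S4-C8 to stay beyond its final length, since sulfur bonds should be longer in the product. The forecaster reasoned that the step would release energy and still demand real bond development at C8, and it concluded that the transition state would be central.

I turn to the calculation. Unless something else is named, an energy here is an enthalpy at ωB97M-V/def2-TZVP on geometries from B3LYP-D3(BJ)/def2-SVP in the gas phase, and a barrier is counted from the separated molecules.

First the path itself. The path runs in one stage.

I want the height of the climb next. In the calculation I find a barrier in enthalpy above the separated molecules at ωB97M-V/def2-TZVP//B3LYP-D3(BJ)/def2-SVP in the gas phase that comes to 5.9 kcal/mol. The blind forecast of 19.0 kcal/mol for the barrier in enthalpy above the separated molecules at ωB97M-V/def2-TZVP//B3LYP-D3(BJ)/def2-SVP in the gas phase came out 13.1 kcal/mol too high.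

Now the far end of the step. The computed balance is a -52.6 kcal/mol reaction energy in enthalpy between the separate, relaxed molecules of the two sides at ωB97M-V/def2-TZVP//B3LYP-D3(BJ)/def2-SVP in the gas phase.

What does the saddle point cost each partner? The electronic distortion energy of partner A at B3LYP-D3(BJ)/def2-SVP in the gas phase, 12.7 kcal/mol, is larger than that of partner B, 4.8 kcal/mol. I set the pull between them beside that: the computed structure has an electronic interaction energy of -18.0 kcal/mol between the two distorted partners at the transition state at B3LYP-D3(BJ)/def2-SVP in the gas phase.

Which orbitals face each other? I go one partner at a time. Partner A has the HOMO of partner A at -6.8 eV at B3LYP-D3(BJ)/def2-SVP and the LUMO of partner A at -3.1 eV at B3LYP-D3(BJ)/def2-SVP. Partner B has the HOMO of partner B at -6.6 eV at B3LYP-D3(BJ)/def2-SVP and the LUMO of partner B at -1.4 eV at B3LYP-D3(BJ)/def2-SVP. The gap from the HOMO of partner A to the LUMO of partner B at B3LYP-D3(BJ)/def2-SVP, 5.4 eV, is larger than the gap from the HOMO of partner B to the LUMO of partner A at B3LYP-D3(BJ)/def2-SVP, 3.5 eV.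

Charges and bond orders come now, and I fix their meaning. The charges are IAO charges and the bond orders are of Wiberg's kind, in the IAO basis, at B3LYP-D3(BJ)/def2-SVP. Between the partners, partner B has given up 0.04 e of charge at the transition state, and partner A has taken up 0.04 e of charge at the transition state. Atom by atom, the path shows a charge of -0.05 e on C8 at the reactant end of the path and then a charge of -0.01 e on C8 at the transition state. The sulfur end shows a charge of 0.04 e on S4 at the reactant end of the path and then a charge of 0.08 e on S4 at the transition state.

Now the two new contacts, one at a time. The optimised structure has a C1-C3 distance of 2.16 Å. The forecast of 2.15 Å for C1-C3 came out 0.01 Å too short, which counts as a hit.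

Turning to the sulfur contact, I read an S4-C8 distance of 3.03 Å. The forecast of 2.55 Å for S4-C8 came out 0.48 Å too short.

The path ends with a C1-C3 distance of 1.52 Å at the product end of the path and an S4-C8 distance of 1.90 Å.

How far have the bonds come at the saddle point? For the forming pair I read C1-C3 with a bond order of 0.29 at the transition state and S4-C8 with a bond order of 0.13. For the bonds the partners brought along I read C1-N2 with a bond order of 2.07 and C3-C8 with a bond order of 1.56. C1-C3 has made 29% of its change in bond order, and S4-C8 has made 15% of its change in bond order. On average the two forming bonds stand at 22% of their change in bond order. The blind forecast that the transition state would be central does not hold: this is an early transition state.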